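`C/[N:8]=[CH:5]/[C:3](C(F)(F)F)=[CH:4]\[O:9][C:2](C)=O`

The two reactions differ in a single group, the one on C3: the trifluoromethyl member starts from `C/N=C/C(=C\OC(C)=O)C(F)(F)F`, the nitro member from `C/N=C/C(=C\OC(C)=O)[N+](=O)[O-]`, and everything else in the two molecules is the same. With the reacting atoms labelled, the trifluoromethyl member is drawn as `C/[N:8]=[CH:5]/[C:3](C(F)(F)F)=[CH:4]\[O:9][C:2](C)=O>>C[N:8](/[CH:5]=[C:3](/C(F)(F)F)[CH:4]=[O:9])[C:2](C)=O` and the nitro member as `C/[N:8]=[CH:5]/[C:3]([N+](=O)[O-])=[CH:4]\[O:9][C:2](C)=O>>C[N:8](/[CH:5]=[C:3](/[N+](=O)[O-])[CH:4]=[O:9])[C:2](C)=O`. In both, the acetyl carbon C2 is bonded to O9 in the reactant and to N8 in the product: N8-C2 forms and O9-C2 breaks in the same step. The atoms between O9 and N8 are C4, C3 and C5, and C3 is the middle one. As drawn, C3-C5 rises to a double bond, C4-O9 rises to a double bond, N8-C5 drops to a single bond and C3-C4 drops to a single bond. The varied group hangs on C3, which keeps all its partners: C3 lies next to C4 and C5, and it stands two bonds from each of N8 and O9, the atoms that exchange C2. What does replacing this group do to the height of the barrier? Does a difference appear in the transfer of C2 between N8 and O9, in the charges on these atoms, or in the energy of the step as a whole?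

For the energies, unless something else is named, an energy here is an electronic energy at ωB97M-V/def2-TZVP on geometries from B3LYP-D3(BJ)/def2-SVP in the gas phase, and a barrier is counted from the reactant at its lowest located minimum. Across the pair, going from the nitro member to the trifluoromethyl member raises the barrier in electronic energy above the reactant at its lowest located minimum at ωB97M-V/def2-TZVP//B3LYP-D3(BJ)/def2-SVP in the gas phase by 3.2 kcal/mol, from 7.9 kcal/mol to 11.1 kcal/mol.

Attention turns to the two transition states. The new bond at N8 is the one to ask about, and then the old bond at O9: how far has N8-C2 come in each member, and how far has O9-C2 gone? Do the charges on N8, O9 and C2 differ between the members? The charges are IAO charges and the bond orders are of Wiberg's kind, in the IAO basis, at B3LYP-D3(BJ)/def2-SVP. In the calculation, the two members are about the same in the share of its change in bond order that N8-C2 has made, the share of its change in bond order that O9-C2 has made, the charge on N8, the charge on O9 and the charge on C2, all at the transition state. As for the place on the path, the transition state is early in both members.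

Where the step ends is the next question: both products carry the acetyl group on N8 and an aldehyde group at C4. For the two sides of the step, the reaction energy in electronic energy between the separate, relaxed molecules of the two sides at ωB97M-V/def2-TZVP//B3LYP-D3(BJ)/def2-SVP in the gas phase for the trifluoromethyl member, -7.8 kcal/mol, is higher than that for the nitro member, -11.0 kcal/mol. One remaining pair of barriers comes from the method that supplied the geometries, and the barrier in electronic energy above the reactant at its lowest located minimum at B3LYP-D3(BJ)/def2-SVP in the gas phase for the nitro member, 5.0 kcal/mol, is lower than that for the trifluoromethyl member, 8.0 kcal/mol.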